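`C=C/[CH:7]=[CH:5]\[CH:4]=[CH:6]/[CH2:8]c1ccoc1>>C=C[CH2:7]/[CH:5]=[CH:4]\[CH:6]=[CH:8]\c1ccoc1`

`C=C/[CH:7]=[CH:5]\[CH:4]=[CH:6]/[CH2:8]OC(C)C>>C=C[CH2:7]/[CH:5]=[CH:4]\[CH:6]=[CH:8]\OC(C)C`

Each of the two reactions drawn here, read from left to right, is a [1,5]-sigmatropic hydrogen shift.

The single change between the two structures is the group on C8: the 3-furyl member carries a furan ring, joined to C8 through a ring carbon, and the isopropoxy member carries an isopropoxy group, joined to C8 through its oxygen. The rest of the two reactants is identical. Each is an open chain of seven carbons with three conjugated double bonds: a vinyl group stands on C7, C7 is double-bonded to C5, C5 is joined to C4, and C4 is double-bonded to C6. C6 is joined to C8, a saturated carbon with two hydrogens, one of them H8. In both reactions H8-C8 breaks and H8-C7 forms. C5-C7 drops to a single bond, as does C6-C4, while C4-C5 and C8-C6 each rise to a double bond. The changed group thus sits directly on an atom that loses a bond, and it stays on C8 in the product. Each product has a saturated C7 that carries H8 and the intact vinyl group. C7 is also bonded to a conjugated diene running through C5, C4, C6 and C8, with the changed group at its end.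

Which barrier is the lower is said only for gaps over 1.0 kcal/mol; the kind of energy and the medium stay the same throughout: electronic energy, in the gas phase; the zero of both barriers is the reactant at its lowest located minimum; both levels use one set of geometries, optimised at B3LYP-D3(BJ)/def2-SVP. For the 3-furyl member the barrier at B3LYP-D3(BJ)/def2-SVP is 36.4 kcal/mol, for the isopropoxy member it is 34.6 kcal/mol; the isopropoxy member's is the lower by 1.8 kcal/mol. The barriers at ωB97M-V/def2-TZVP are 39.6 kcal/mol for the 3-furyl member and 37.3 kcal/mol for the isopropoxy member: the isopropoxy member has the lower barrier, by 2.3 kcal/mol. The change from B3LYP-D3(BJ)/def2-SVP to ωB97M-V/def2-TZVP moves the 3-furyl member's barrier by +3.2 kcal/mol and the isopropoxy member's by +2.7 kcal/mol; the gap, the isopropoxy member's barrier less the 3-furyl member's, goes from -1.8 kcal/mol to -2.3 kcal/mol: a move of 0.5 kcal/mol. Across 243 counted pairs of 139 reactions in this class, barriers move by 2.5 kcal/mol in the median, gaps by 0.6 kcal/mol, each taken without its sign; in eight of ten pairs the gap moves by 1.0 kcal/mol at most; 113 of the pairs have a gap that is called at B3LYP-D3(BJ)/def2-SVP: at ωB97M-V/def2-TZVP the order is kept in 89 of these, turned round in none and too close to call in 24; this pair is among those counted. If a further pair of this class is in question, what the gap is at B3LYP-D3(BJ)/def2-SVP serves as the estimate at ωB97M-V/def2-TZVP, and eight of ten stay within 1.0 kcal/mol of that; the barriers themselves move at least twice as far: 2.5 kcal/mol in the median against 0.6 kcal/mol; these numbers leave aside how near either level comes to the truth. With 0.5 kcal/mol, the move of this pair's gap lies within the allowance of 1.0 kcal/mol; the order of the two holds, with the isopropoxy member the lower at B3LYP-D3(BJ)/def2-SVP as at ωB97M-V/def2-TZVP.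

How often such an estimate holds was counted on some computed cases of the class; for further cases it may hold less often.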